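A: Every bond survives this step, and start and end carry the same drawing: `c1ncc(CN(c2cc[c:9]([C:2]#N)[c:8]([cH:4]2)-[c:1]2[cH:7]ccc3[c:3]2[cH:5]ccc3)C)n1C`.

B: I read a benzene ring bearing a nitrile and a naphthalene unit, plus a tertiary amine on the carbon beyond C4. That nitrogen holds a methyl group and a methylene leading to a methylated imidazole. What moves?

A: The amine arm stays away from the action. The turning part is the bond C8-C1, which joins the benzene ring to the naphthalene unit.

B: The motion is the passage of two joined aromatic rings through a common plane.

A: Look at the atoms flanking that bond. Around C8-C1, C3 belongs to a fused ring, C7 bears a hydrogen, C9 bears a cyano group and C4 bears a hydrogen.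

B: The drawing leaves things open, then. Which edge slips past which, how far do the rings turn, how tight is the passage, and what does it cost?

A: Both energies and geometries were obtained with a neural network potential, OrbMol v2.

B: Start with the edges.

A: At the saddle point C9 faces C7 and C4 faces C3. The dihedral angle C9-C8-C1-C3 is 166° in the transition structure.

B: And the turning?

A: The twist of one ring against the other is about 60° in the first minimum, 10° in the transition structure and about 65° in the second minimum.

B: How tight is the nitrile side? Its carbon is C2, and H7 sits on C7.

A: At the saddle point, where C9 meets C7, C2···H7 is down to 2.09 Å.

B: The potential was built to copy ωB97M-V in def2-TZVPD.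

A: On the other edge, H4 sits on C4, and H5 sits on the ring carbon bonded to C3. Where C4 passes C3, H4···H5 closes to 1.64 Å at the transition state.

B: Does the joining bond itself respond?

A: C8-C1 stands at 1.51 Å at the transition state, against 1.49 Å in the first minimum and 1.49 Å in the second minimum. The angle C8-C1-C7 passes from 119° in the first minimum to 118° in the transition state and to 119° in the second minimum.

B: Barriers count from the first minimum, in gas-phase electronic energy.

A: For this passage we find a barrier of 18.5 kcal/mol.

B: The path was followed from a single starting conformer.

A: How do the ends compare? The end lies at 0.1 kcal/mol against the start, which counts as level.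

B: And the other way past?

A: The passage with C9 facing C3 was not computed.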